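`C[C:5](=[C:6]=[NH:1])[C:2](=[O:4])[C:8]#N`

Two bonds define this rearrangement: C8-C6 forms and C2-C8 breaks. The reactant `C[C:5](=[C:6]=[NH:1])[C:2](=[O:4])[C:8]#N` carries the cyano carbon C8 on the carbonyl carbon C2. C2 is joined to C5, which also bears a methyl group. C5 is in turn joined by a double bond to C6, and C6 by a double bond to N1. In the product `[H]/[N:1]=[C:6](\[C:8]#N)[C:5](C)=[C:2]=[O:4]` the cyano group stands on C6. The whole change is `C[C:5](=[C:6]=[NH:1])[C:2](=[O:4])[C:8]#N>>[H]/[N:1]=[C:6](\[C:8]#N)[C:5](C)=[C:2]=[O:4]`.

The drawn structures show what goes with the shift of the cyano group. C2-C5 rises to a double bond, so C2 becomes the middle atom of a cumulated unit that ends in O4. C5-C6 drops to a single bond. N1 keeps its hydrogen and remains doubly bonded to C6 as drawn, and O4 remains doubly bonded to C2 as drawn. The migrating carbon C8 travels from C2 to C6 across C5, and the reacting atoms C2, C5, C6 and C8 form a ring of four atoms at the transition state.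

Three questions are open for a case of this kind. How high is the barrier for passing a cyano group through a four-membered arrangement? Where on the path does the transition state lie? And where do C8-C6 and C2-C8 stand at the points at which the path can be inspected?

Two conventions are needed for what comes next. Throughout, the bond orders are of Wiberg's kind, in the IAO basis. As for the energies, energies are given in electronic energy at B3LYP-D3(BJ)/def2-SVP in the gas phase, unless something else is named, and a barrier is counted from the minimum at the reactant end of the path.

The place to begin is the reactant end of the stretch, with attention to the distance between C8 and C6 and to the bond that still holds C8 on C2. The calculation finds that at 1% of the stretch of the path in which the bonds change the electronic energy at B3LYP-D3(BJ)/def2-SVP in the gas phase is 12.8 kcal/mol above the minimum at the reactant end of the path, with C8-C6 at 2.30 Å (bond order 0.05), C2-C8 at 1.54 Å (0.92).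

The next thing to look at is the middle of the stretch, where the position of C8 between its two partners can be read from the same two lengths and bond orders. In the computed path, at 50% of that stretch the energy is 37.6 kcal/mol, with C8-C6 at 1.84 Å (bond order 0.50), C2-C8 at 1.81 Å (0.51).

The location of the saddle point can be given on the same scale: the transition state comes at 48% of the stretch of the path in which the bonds change. On the character of this position, judged by how far the bond changes have come, the transition state is central. Each of the two bonds also has its own midpoint of change. For the new bond, C8-C6 reaches half of its change at 52% of the stretch of the path in which the bonds change; for the old one, C2-C8 reaches half of its change at 51% of that stretch. Regarding the overall form of the profile, the path has a single stage.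

This leaves the height of the barrier. The path itself yields a 37.6 kcal/mol barrier in electronic energy above the minimum at the reactant end of the path at B3LYP-D3(BJ)/def2-SVP in the gas phase. A single-point evaluation on the same geometries yields a 41.7 kcal/mol barrier in electronic energy above the minimum at the reactant end of the path at ωB97M-V/def2-TZVP//B3LYP-D3(BJ)/def2-SVP in the gas phase.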